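Which bonds have to be made and which broken in `C[C-:5]([CH:3]=[CH2:6])[N+:2](c1cccc(F)c1)=[CH2:4]>>C[C:5]1=[CH:3][CH2:6][CH2:4][N:2]1c1cccc(F)c1`? C4-C6 forms, and it is the one new bond. C4 and C6 are both methylene ends in the reactant, and the bond between them has to reach across the chain that runs through N2, C5 and C3. N2-C4 drops to a single bond. C3-C6 drops to a single bond. C5-C3 rises to a double bond. As drawn, C5 carries the negative charge and N2 the positive one, and the product carries neither. The product holds a ring of five atoms: N2, C4, C6, C3 and C5. The methyl group on C5 and the fluorinated aryl group on N2 take no part in these changes as drawn.

As drawn, from left to right, this step is a 1,5-electrocyclisation of a C-vinyl azomethine ylide.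

The saddle point and the minima on both sides were optimised at B3LYP-D3(BJ)/def2-SVP, and each other level here is a single point on those geometries. What has to be known? How high is the saddle point above the reactant? How much does that figure depend on the level named beside it? And what happens to the reaction energy from level to level?

One convention comes ahead of any energy: what follows is electronic energy at B3LYP-D3(BJ)/def2-SVP in the gas phase, with each barrier counted from the reactant at its lowest located minimum, wherever nothing else is named. The calculation gives a barrier that comes to 10.8 kcal/mol above the reactant at its lowest located minimum, in electronic energy at B3LYP-D3(BJ)/def2-SVP in the gas phase.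

A sceptic asks for that figure again, taken one name at a time. The first single point brings a barrier that comes to 10.1 kcal/mol above the reactant at its lowest located minimum, in electronic energy at B3LYP/6-31G(d)//B3LYP-D3(BJ)/def2-SVP in the gas phase. With a change of name comes a barrier that comes to 9.4 kcal/mol above the reactant at its lowest located minimum, in electronic energy at M06-2X/6-31G(d)//B3LYP-D3(BJ)/def2-SVP in the gas phase. Its partner with the second basis set brings a barrier that comes to 10.7 kcal/mol above the reactant at its lowest located minimum, in electronic energy at M06-2X/6-311+G(d,p)//B3LYP-D3(BJ)/def2-SVP in the gas phase. The remaining single point yields a barrier that comes to 9.9 kcal/mol above the reactant at its lowest located minimum, in electronic energy at PBE0-D3(BJ)/def2-SVP//B3LYP-D3(BJ)/def2-SVP in the gas phase.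

Now the other end of the path, which also needs checking. The geometry's own level has a -42.2 kcal/mol reaction energy between the reactant and the product, each at its lowest located minimum, in electronic energy at B3LYP-D3(BJ)/def2-SVP in the gas phase. The first single point returns a -44.0 kcal/mol reaction energy between the reactant and the product, each at its lowest located minimum, in electronic energy at B3LYP/6-31G(d)//B3LYP-D3(BJ)/def2-SVP in the gas phase. The second one returns a -49.9 kcal/mol reaction energy between the reactant and the product, each at its lowest located minimum, in electronic energy at M06-2X/6-31G(d)//B3LYP-D3(BJ)/def2-SVP in the gas phase. The third one brings a -45.9 kcal/mol reaction energy between the reactant and the product, each at its lowest located minimum, in electronic energy at M06-2X/6-311+G(d,p)//B3LYP-D3(BJ)/def2-SVP in the gas phase. The last one brings a -48.4 kcal/mol reaction energy between the reactant and the product, each at its lowest located minimum, in electronic energy at PBE0-D3(BJ)/def2-SVP//B3LYP-D3(BJ)/def2-SVP in the gas phase.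

How large is each shift of the barrier, then, taken in the same order? For the first single point, with B3LYP-D3(BJ)/def2-SVP as the reference, B3LYP/6-31G(d)//B3LYP-D3(BJ)/def2-SVP moves the barrier, counted from the reactant at its lowest located minimum, by no more than 0.7 kcal/mol, in electronic energy in the gas phase: the two values count as about the same. For the second, with B3LYP-D3(BJ)/def2-SVP as the reference, M06-2X/6-31G(d)//B3LYP-D3(BJ)/def2-SVP gives a barrier, counted from the reactant at its lowest located minimum, that is 1.4 kcal/mol lower, in electronic energy in the gas phase. For the third, with B3LYP-D3(BJ)/def2-SVP as the reference, M06-2X/6-311+G(d,p)//B3LYP-D3(BJ)/def2-SVP moves the barrier, counted from the reactant at its lowest located minimum, by no more than 0.1 kcal/mol, in electronic energy in the gas phase: the two values count as about the same. For the last, with B3LYP-D3(BJ)/def2-SVP as the reference, PBE0-D3(BJ)/def2-SVP//B3LYP-D3(BJ)/def2-SVP moves the barrier, counted from the reactant at its lowest located minimum, by no more than 0.9 kcal/mol, in electronic energy in the gas phase: the two values count as about the same.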